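`CC(=O)[C:8]#[N+:4][S-:9].C1CC1[C:1](C1CC1)=[O:2]`

An acetyl group sits on C8 and two cyclopropyl groups sit on C1 in the reaction `CC(=O)[C:8]#[N+:4][S-:9].C1CC1[C:1](C1CC1)=[O:2]>>CC(=O)[C:8]1=[N:4][S:9][O:2][C:1]1(C1CC1)C1CC1`. The step drawn here, read from left to right, is a 1,3-dipolar cycloaddition of a nitrile sulfide to a carbonyl group. This way round is one of two ways in which these two partners could add; calculation alone does not settle which way such partners take in an experiment. In the nitrile sulfide `CC(=O)[C:8]#[N+:4][S-:9]`, C8 bears the acetyl group and is triple-bonded to N4, which carries the formal positive charge; S9, bonded to N4 alone, carries the formal negative charge. In the ketone `[O:2]=[C:1](C1CC1)C1CC1`, C1 is the carbonyl carbon, double-bonded to O2, and each cyclopropyl group is attached to it through one ring carbon. Two bonds form: C8-C1 joins the carbon end of the nitrile sulfide to the carbonyl carbon, and S9-O2 joins its sulfur end to the carbonyl oxygen. C8-N4, drawn triple in the reactant, is drawn double in the product, and C1-O2 drops to a single bond. The product `CC(=O)[C:8]1=[N:4][S:9][O:2][C:1]1(C1CC1)C1CC1` holds a new five-membered ring with no formal charges: S9 links N4 to O2, and C1 now bears O2, C8 and the two cyclopropyl groups. On geometries from B3LYP-D3(BJ)/def2-SVP throughout: electronic energies in the gas phase, with barriers from the separated molecules. At M06-2X/def2-TZVP this step's barrier is 22.5 kcal/mol, at ωB97M-V/def2-TZVP 19.4 kcal/mol: a move by -3.1 kcal/mol. Computed alike, 52 steps of its class show a median move of -1.9 kcal/mol; eight of ten of those steps lie between -2.4 kcal/mol and -1.4 kcal/mol: this step lies under the lower end of that span. The barrier at ωB97M-V/def2-TZVP of a next step computed alike is estimated by its barrier at M06-2X/def2-TZVP with the class's median added, give or take 0.5 kcal/mol: in eight of ten cases or more a counted step stayed within the allowance. The bare distance between this step's two barriers is 3.1 kcal/mol; the median puts the sum at 20.6 kcal/mol, a distance of 1.2 kcal/mol: outside the allowance. None of the 52 steps counted is this step.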